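Notes to self, for when I come back to this one. Start at the reactant end of the path, with every bond as drawn: `O=[S@@:9]1[CH2:1][CH:4]=[CH:7][C@H:3](C(F)(F)F)[O:8]1`, a six-membered ring made of S9, C1, C4, C7, C3 and O8. Going round it, S9 carries a doubly bonded oxygen outside the ring, and it is bonded to the ring oxygen O8 and to the methylene carbon C1. C1 is bonded to C4, C4 is double-bonded to C7, C7 is bonded to C3, and C3 is bonded to O8. The whole step, with its labels: `O=[S@@:9]1[CH2:1][CH:4]=[CH:7][C@H:3](C(F)(F)F)[O:8]1>>O=[S:9]=[O:8].FC(F)(F)/[CH:3]=[CH:7]\[CH:4]=[CH2:1]`.

As drawn, from left to right, this step is a retro-hetero-Diels-Alder loss of sulfur dioxide from a sultine to a diene.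

Now the account, atom by atom. The small product, `O=[S:9]=[O:8]`, keeps S9 with both of its oxygens, O8 among them. The other product, `[CH2:1]=[CH:4]/[CH:7]=[CH:3]\C(F)(F)F`, is the chain C1, C4, C7, C3 with the trifluoromethyl group at its C3 end. Two bonds break: C1-S9 and C3-O8. No new pair of atoms gets joined anywhere in this step; the rest is a reshuffling of bonds between atoms that are already neighbours. C1-C4 rises to a double bond. C7-C3 rises to a double bond. C4-C7 drops to a single bond. O8-S9 rises to a double bond.

What sits at the reacting atoms, as drawn: C3 bears the trifluoromethyl group and one hydrogen, and it is a drawn stereocentre. That puts the group on the carbon end of C3-O8. C1 bears two hydrogens and nothing else, so the carbon end of C1-S9 is a plain methylene. C4 and C7 each bear one hydrogen. S9 is the other drawn stereocentre, with its outer oxygen at the sulfur end of C1-S9. The trifluoromethyl group is the one substituent on the carbon chain. At the saddle point the reacting atoms form a ring of six atoms, and the shape is exo.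

At B3LYP-D3(BJ)/def2-SVP in the gas phase: electronic energies, counted from the minimum at the reactant end of the path; a bond's progress is the share made of its change in Wiberg bond order between the path's two ends. This step's barrier is 25.0 kcal/mol and its reaction energy +9.0 kcal/mol. At the saddle point C1-S9 measures 2.37 Å (bond order 0.37) and C3-O8 measures 1.94 Å (bond order 0.39). There the two breaking bonds have come 57% of their way on the mean; in its class, 276 steps computed alike, the median is 55% and eight of ten lie between 53% and 57%: this step lies at the upper edge of that span, within a point of its end. Halved at the median of their reaction energies, +7.3 kcal/mol, these steps show a median of 54% at the saddle points of the less uphill half and of 56% in the other half: in this class the bonds have come less far at the saddle points of the less uphill steps; this step is of the more uphill half. Three classes, computed alike and ordered by their median reaction energies, each with that median and, behind it, the median of how far the bonds have come at its saddle points: a 1,3-dipolar cycloaddition of a nitrile ylide to a nitrile, 37 steps: -58.2 kcal/mol, 23%; a concerted [3,3] rearrangement of an O-allylic thiono compound to the S-allylic thiolo compound, 205 steps: -11.7 kcal/mol, 42%; this step's class, 276 steps: +7.3 kcal/mol, 55%. In this step's class the bonds have come within 2 points of the class's median in eight of ten or more of the steps: so much to allow for on a next step of the class; less far the less uphill that next step is.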